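Start with the bonds, read straight off the drawing: `CC(C)(C)O[C@@H:2]1[CH2:3][C:1](C(F)(F)F)=[N:4]1>>CC(C)(C)O/[CH:2]=[N:4]/[C:1](C(F)(F)F)=[CH2:3]`. One bond has to break, C3-C2. No new pair of atoms is joined, but three other bonds get redrawn: C3-C1 rises to a double bond, N4-C2 rises to a double bond, and C1-N4 drops to a single bond. The step drawn here, read from left to right, is a four-electron ring opening of a 1-azetine.

Now look at what sits on the reacting atoms. The reactant is a four-membered ring. C1 carries the trifluoromethyl group, C2 carries one hydrogen and a tert-butoxy group through its oxygen, and C3 is the methylene of the ring. In the product the ring is gone: C3 is a methylene end on C1, and N4 links C1 to C2. So what do you ask? How far has C3-C2 stretched at the saddle point, how far have the other three bonds moved by then, and where does the charge go?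

Take the length. The optimised structures have C3-C2 measuring 1.58 Å at the reactant end of the path and C3-C2 measuring 2.03 Å at the transition state. For the next questions you need the convention: charges are IAO charges and bond orders are Wiberg bond orders in the IAO basis, at B3LYP-D3(BJ)/def2-SVP. How far along is the breaking bond? C3-C2 stands at 43% of its change in bond order at the transition state, with a C3-C2 bond order of 0.55. And the three redrawn bonds? You find a C3-C1 bond order of 1.28, an N4-C2 bond order of 1.19 and a C1-N4 bond order of 1.59.

Which end of the breaking bond gathers electrons? The calculation has C3 with a charge of -0.31 e at the reactant end of the path, beside C2 with a charge of 0.21 e. Then come C3 with a charge of -0.39 e at the transition state and C2 with a charge of 0.23 e.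

Where between reactant and product does all this put the saddle point? The saddle point is central. Does the path pause anywhere on the way? The path has a single stage.

How high is the climb, and where does it end? For that you need the ground rules: what follows is electronic energy with zero-point energy at ωB97M-V/def2-TZVP on geometries from B3LYP-D3(BJ)/def2-SVP in the gas phase wherever nothing else is named, with each barrier counted from the minimum at the reactant end of the path. The step has to clear an 18.8 kcal/mol barrier in electronic energy with zero-point energy above the minimum at the reactant end of the path at ωB97M-V/def2-TZVP//B3LYP-D3(BJ)/def2-SVP in the gas phase. It then closes with a -20.1 kcal/mol reaction energy in electronic energy with zero-point energy between the minima at the two ends of the path at ωB97M-V/def2-TZVP//B3LYP-D3(BJ)/def2-SVP in the gas phase.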